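Two cyano groups on one ring carbon, a methylene group next to it, an aryl group on the nitrogen: that is what you see at the reacting atoms of this reaction, `N#C[C:4]1(C#N)[CH2:9][N:5]1c1ccccc1Cl>>N#C[C-:4](C#N)[N+:5](c1ccccc1Cl)=[CH2:9]`. As drawn, from left to right, this step is a ring opening of an aziridine to an azomethine ylide.

What is the reactant, then? It is a three-membered ring of two carbons and one nitrogen, with C4, C9 and N5 as its ring atoms, each joined to the other two. C4 carries both cyano groups, each attached through its carbon, and it has no hydrogen. C9 is the methylene of the ring and carries two hydrogens. N5 has no hydrogen either: its third bond goes to a benzene ring, and that ring has a chlorine on the carbon next to the one bonded to N5.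

Which bond goes? C4-C9 breaks, the bond between the carbon with the two cyano groups and the methylene carbon. With that bond gone, the ring is open, and you have a chain of three atoms with N5 in the middle. N5-C9 rises to a double bond.

And what is new in the product? C4 now bears a formal negative charge, N5 a formal positive charge, and C9 is a terminal methylene. Does the molecule as a whole carry a charge? No: the plus and the minus sit on neighbouring atoms, and the product is an isomer of the reactant.

The geometries come from B3LYP-D3(BJ)/def2-SVP; the barriers, electronic energies in the gas phase, count from the reactant at its lowest located minimum. 26.4 kcal/mol at B3LYP-D3(BJ)/def2-SVP, 26.8 kcal/mol at B3LYP-D3(BJ)/def2-TZVP: this step's barrier moves by +0.4 kcal/mol between the two. The 57 steps of its class computed alike show +0.6 kcal/mol in the median for that change, eight of ten between 0.0 kcal/mol and +0.6 kcal/mol: this step lies inside that span. In eight of ten or more of these steps the class's median, added to the barrier at B3LYP-D3(BJ)/def2-SVP, gave the barrier at B3LYP-D3(BJ)/def2-TZVP to within 0.6 kcal/mol: on a next step of the class computed alike allow for that much. This step's own sum, 27.0 kcal/mol, misses its barrier at B3LYP-D3(BJ)/def2-TZVP by 0.2 kcal/mol: within the allowance. This step's barrier is better taken from ωB97M-V/def2-TZVP, which on the same geometries gives 34.7 kcal/mol.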